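Bonds to make and break, reading `N#C[C:1]1=[C:9](C2CCC2)[C@@H:8]2O[C@H:7]1[CH:6]=[CH:5]2>>N#C[C:1]#[C:9]C1CCC1.o1[cH:8][cH:5][cH:6][cH:7]1`: C8-C9 and C7-C1 are the two that break, and no pair of atoms gets a bond it lacked on the left. As drawn, from left to right, this step is a retro-Diels-Alder loss of an alkyne from a 7-oxanorbornadiene to a furan.

Left side, one molecule, a bicycle. C7 and C8 are its bridgeheads, each carrying one hydrogen, and a lone ring oxygen spans them. Two carbon bridges link the same pair: C7 to C6, C6 double-bonded to C5, C5 to C8 on one side; C7 to C1, C1 double-bonded to C9, C9 to C8 on the other. C1 carries the cyano group and C9 the cyclobutyl group. Note that each bond that breaks runs from an oxygen-bearing carbon to one end of that substituted double bond. C7 and C8 are stereocentres as drawn; on the right, neither one is.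

Right side, two molecules. C1 and C9 leave in the alkyne `N#C[C:1]#[C:9]C1CCC1`, and C1-C9, double on the left, is a triple bond here. C5, C6, C7, C8 and the oxygen make up the furan `[cH:6]1[cH:5][cH:8]o[cH:7]1`. In that ring C8-C5 rises to a double bond, C6-C7 rises to a double bond, and C5-C6 drops to a single bond.

The comparison is of electronic energies in the gas phase; the geometries come from B3LYP-D3(BJ)/def2-SVP and stay the same at both levels; a reaction energy is the difference between the separate, relaxed molecules of the two sides. This step's reaction energy is 2.8 kcal/mol at B3LYP/def2-SVP and 11.6 kcal/mol at B3LYP-D3(BJ)/def2-SVP: a shift of +8.8 kcal/mol. In this class, with 242 steps counted, the same change of level shifts the reaction energy by +7.0 kcal/mol in the median, by +5.5 kcal/mol to +10.2 kcal/mol in eight of ten; among those counted, this step lies inside that span. For a further step of this class, the reaction energy at B3LYP-D3(BJ)/def2-SVP is estimated as the one at B3LYP/def2-SVP plus 7.0 kcal/mol, give or take 3.2 kcal/mol (how far that span reaches from its median); the margin tells how well the one level can stand in for the other in this class, not how accurate either is. Worked on this step, 2.8 kcal/mol plus 7.0 kcal/mol makes 9.8 kcal/mol; the value computed at B3LYP-D3(BJ)/def2-SVP is 11.6 kcal/mol, a gap of 1.8 kcal/mol, inside the margin.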